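Start with the groups on and next to the reacting atoms, and read them off the reaction as drawn: `COC(=O)[c:2]1[cH:3][cH:7]oc(=O)[cH:1]1.C[C:4]#[CH:8]>>COC(=O)[C:2]1=[CH:3][C@@H:7]2OC(=O)[C@H:1]1[C:4](C)=[CH:8]2`. The step drawn here, read from left to right, is a Diels-Alder reaction of a 2-pyrone with an alkyne. What are the two molecules? The pyrone is `COC(=O)[c:2]1[cH:3][cH:7]oc(=O)[cH:1]1`, a six-membered ring of five carbons and one oxygen, and the alkyne is `[CH:8]#[C:4]C`, propyne. Where does the pyrone react? At C1 and C7, two carbons that stand across the ring from each other. C1 bears one hydrogen, and its neighbours are the lactone carbonyl carbon and C2. C7 also bears one hydrogen, and its neighbours are the ring oxygen and C3. C2 carries the methyl ester group, and C3 bears a hydrogen. What about the alkyne? You have two different ends there: C4 carries the methyl group, and C8 carries a hydrogen. Which atoms pair up? The labels tell you that C1 meets C4 and C7 meets C8, so the new bonds are C1-C4 and C7-C8. Inside the pyrone ring, C1-C2 drops to a single bond, C3-C7 drops to a single bond, and C2-C3 rises to a double bond. On the alkyne side, the triple bond C4-C8 drops to a double bond. And what is new in the product, `COC(=O)[C:2]1=[CH:3][C@H:7]2[CH:8]=[C:4](C)[C@@H:1]1C(=O)O2`? You now have a six-membered carbon ring made of C1, C2, C3, C7, C8 and C4, spanned from C1 to C7 by the lactone bridge. Gas phase, electronic energies, barriers from the separated molecules; the geometries come from B3LYP-D3(BJ)/def2-SVP. Between B3LYP/def2-SVP and B3LYP-D3(BJ)/def2-SVP this step's barrier moves by -8.7 kcal/mol: from 26.4 kcal/mol to 17.7 kcal/mol. Eight of ten of the 163 steps of its class computed alike show a move between -11.0 kcal/mol and -8.7 kcal/mol, with a median of -9.9 kcal/mol: this step lies at the upper edge of that span. What to allow for on a next step of this class computed alike: 1.2 kcal/mol around the barrier at B3LYP/def2-SVP with the class's median added, as in eight of ten or more of these steps. On this step itself 26.4 kcal/mol with the median added gives 16.5 kcal/mol, 1.2 kcal/mol from the 17.7 kcal/mol at B3LYP-D3(BJ)/def2-SVP: within that allowance; taken as it is, the barrier at B3LYP/def2-SVP misses that at B3LYP-D3(BJ)/def2-SVP by 8.7 kcal/mol; this step is one of the 163 steps counted.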